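The first reactant, `[CH2:7]=[C:1]([CH3:8])N`, has an amino group on C1. C1 is also joined to the methylene end C7 by a double bond and to the methyl carbon C8, which bears H8. Its partner, `[CH2:4]=[N:3]C(=C)C`, has a double bond between N3 and the methylene carbon C4, and N3 also carries an isopropenyl group. In the product `[CH2:8]=[C:1](N)[CH2:7][N:3]([CH3:4])C(=C)C` both fragments hang on N3. The labelled equation is `N[C:1](=[CH2:7])[CH3:8].C=C(C)[N:3]=[CH2:4]>>C=C(C)[N:3]([CH3:4])[CH2:7][C:1](N)=[CH2:8]`.

Reading the drawn structures, C4-H8 forms and N3-C7 forms, while C8-H8 breaks. C8-C1 rises to a double bond. C1-C7 drops to a single bond, and C4-N3 drops to a single bond as well. The reacting atoms C1, C7, N3, C4, H8 and C8 make up a ring of six at the transition state.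

The forecaster reasoned that a cyclic array of this kind should be crossed in one stage. The forecaster argued that the amino group on C1 should ease the climb. It reasoned that the pairing of N3 with C7 and of C4 with H8 would be the electronically poorer one. The forecaster judged that the imine partner would offer no help of its own, and it concluded that the barrier should be that of an ordinary thermal reaction of this type. On the hydrogen transfer, the forecaster thought that H8 would leave C8 before its bond to C4 developed, because C8 should gain allylic stabilisation as soon as its bond to hydrogen stretched. The forecaster assumed a modest release of energy overall and expected a transition state midway along the path.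

Two conventions are needed for what comes next. For the energies, energies are given in electronic energy at B3LYP-D3(BJ)/def2-SVP in the gas phase, unless something else is named, and a barrier is counted from the complex of the two partners. For the bonds, the bond orders are of Wiberg's kind, in the IAO basis and the charges are IAO charges.

The place to look on the path is the top, where H8 stands between its two carbons and N3 faces C7: at 40% of the stretch of the path in which the bonds change the electronic energy at B3LYP-D3(BJ)/def2-SVP in the gas phase is 40.8 kcal/mol above the complex of the two partners, with C4-H8 at 1.33 Å (bond order 0.52), N3-C7 at 2.17 Å (0.37), C8-H8 at 1.45 Å (0.41). The transition state lies at 40% of the stretch of the path in which the bonds change. On its position, the blind forecast that the transition state would be central holds: judged by how far the bond changes have come, the transition state is central.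

How do the two bonds to H8 compare there? C8-H8 and C4-H8 are about equally far along at the transition state. Along the path, C8-H8 reaches half of its change at 39% of the stretch of the path in which the bonds change, and C4-H8 reaches half of its change at 39% of that stretch. Concerning the sequence, the blind forecast that C8-H8 would change before C4-H8 along the path stays open: the calculation does not settle it.

The height of the saddle point comes out as a barrier of 40.8 kcal/mol in electronic energy above the complex of the two partners at B3LYP-D3(BJ)/def2-SVP in the gas phase. A single-point energy on the same geometry yields a barrier of 49.0 kcal/mol in electronic energy above the complex of the two partners at ωB97M-V/def2-TZVP//B3LYP-D3(BJ)/def2-SVP in the gas phase. The blind forecast of 33.0 kcal/mol for the barrier in electronic energy above the complex of the two partners at B3LYP-D3(BJ)/def2-SVP in the gas phase was 7.8 kcal/mol too low.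

What remains is the product end, where the question is how N3 and C7 stand once the former H8 rests on C4: at 99% of the stretch of the path in which the bonds change the electronic energy at B3LYP-D3(BJ)/def2-SVP in the gas phase is 6.0 kcal/mol above the complex of the two partners, with C4-H8 at 1.10 Å (bond order 0.91), N3-C7 at 1.62 Å (0.91), C8-H8 at 2.08 Å (0.04). As to the form of the profile, the blind forecast that the path would run in one stage holds: the path runs in one stage.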